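`FC(F)(F)/[CH:6]=[CH:3]/COC/[CH:1]=[CH:2]/[C:9](F)=[CH2:4]`

Start with the groups. C6 carries a trifluoromethyl group and is double-bonded to C3. C3 is tied through a methylene, an ether oxygen and a second methylene to C1. C1 is double-bonded to C2. C2 is joined to C9, which carries a fluorine. C9 is double-bonded to the methylene end C4. The step as drawn is `FC(F)(F)/[CH:6]=[CH:3]/COC/[CH:1]=[CH:2]/[C:9](F)=[CH2:4]>>FC(F)(F)[C@@H:6]1[CH2:4][C:9](F)=[CH:2][C@@H:1]2COC[C@H:3]21`.

The step drawn here, read from left to right, is an intramolecular Diels-Alder reaction.

Two bonds form: C4-C6 and C1-C3. The drawn product holds a five-membered ring with the ether oxygen, fused to a six-membered ring that carries the fluorine and the trifluoromethyl group.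

The forecaster reasoned that the trifluoromethyl group would make C6 the poorer partner in bond formation. The forecaster thought that the fluorine on C9 would leave the electronic match mediocre, and it reasoned that this would push the barrier up. The short tether should hold C1 and C3 close, so C1-C3 was expected to form ahead of C4-C6. C4-C6 was expected to trail, because that bond would lie at the remote end and would involve the carbon with the trifluoromethyl group. The forecaster expected a path in one stage with a single transition state. The forecaster judged that the transition state would be central.

Unless something else is named, barriers are counted from the minimum at the reactant end of the path and given in electronic energy, in the gas phase, at B3LYP-D3(BJ)/def2-SVP. Bond orders are Wiberg bond orders in the IAO basis and charges are IAO charges.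

Look at C4-C6 and C1-C3: at 1% of the stretch of the path in which the bonds change, the electronic energy at B3LYP-D3(BJ)/def2-SVP in the gas phase is 10.0 kcal/mol above the minimum at the reactant end of the path, with C4-C6 at 2.85 Å (bond order 0.05), C1-C3 at 2.58 Å (0.06). Back at the same atoms, C4, C6, C1 and C3, at 45% of that stretch the energy is 18.5 kcal/mol, with C4-C6 at 2.36 Å (bond order 0.32), C1-C3 at 2.16 Å (0.35).

The point at 45% of that stretch is not the path's end: its energy stands 58.2 kcal/mol above the minimum at the product end of the path. The calculation gives a reaction energy of -39.7 kcal/mol at B3LYP-D3(BJ)/def2-SVP in the gas phase, in electronic energy, between the minima at the two ends of the path.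

Where does the transition state lie? 45% of the stretch of the path in which the bonds change lies before the transition state. The blind forecast that the transition state would be central does not hold: at the transition state the two forming bonds stand, on average, at 34% of their change in bond order; under 40% counts as early and over 60% as late, so it is early; the per cent of the stretch measures something else, the place on the way. The ring fusion at the saddle point is trans.

How do C1-C3 and C4-C6 compare? C1-C3 and C4-C6 are about equally far along at the transition state. Along the way, C1-C3 is half changed at 54% of the stretch of the path in which the bonds change, and C4-C6 is half changed at 56% of that stretch. The blind forecast that C1-C3 would change before C4-C6 along the path stays open: the calculation does not settle it.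

On the form of the path, the forecast that the path would run in one stage holds: the path runs in one stage.

How high is the climb? The climb comes out as a 22.9 kcal/mol barrier at ωB97M-V/def2-TZVP//B3LYP-D3(BJ)/def2-SVP in the gas phase, in electronic energy, above the minimum at the reactant end of the path. Beside it stands an 18.5 kcal/mol barrier at B3LYP-D3(BJ)/def2-SVP in the gas phase, in electronic energy, above the minimum at the reactant end of the path. The blind forecast of 28.0 kcal/mol for the barrier in electronic energy above the minimum at the reactant end of the path at B3LYP-D3(BJ)/def2-SVP in the gas phase came out 9.5 kcal/mol too high.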